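In `O=[C:2]=[CH:3]/[CH:9]=[CH:8]\[CH:6]=[CH:7]/C(F)(F)F>>O=[C:2]1[CH:3]=[CH:9][CH:8]=[CH:6][C@@H:7]1C(F)(F)F`, which bonds have to be made and which broken?

C2-C7 is the one bond to be made, and the other five changes are changes of order between atoms that stay bonded. The step drawn here, read from left to right, is a six-electron ring closure of a dienylketene to a cyclohexa-2,4-dienone.

Let us read the reactant along its chain, starting at the oxygen end. C2 carries the oxygen through one double bond and C3 through a second, and that cumulated pair is the ketene unit; C2 has no hydrogen. C3 bears one hydrogen and is joined by a single bond to C9. C9 and C8 each bear one hydrogen and share a double bond, drawn with C3 and C6 on the same side of it. C8 is joined by a single bond to C6. C6 and C7 share the second double bond of the diene, and each bears one hydrogen. C7 also bears the trifluoromethyl group, drawn on the same side of that double bond as C8. The two carbons that have to meet, C2 and C7, are the two ends of the chain: the ketene carbon at one end, the carbon with the trifluoromethyl group at the other.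

Now the changes, read along that chain. C2-C7 forms, and this new bond closes the chain. C2-C3 drops to a single bond. C3-C9 rises to a double bond. C9-C8 drops to a single bond. C8-C6 rises to a double bond. C6-C7 drops to a single bond. That answers the second half of your question: nothing is broken. The carbon-oxygen double bond at C2 stays as drawn.

The product is new in its six-membered ring: C2 is now a ring ketone carbon, and C7 is a ring carbon with four single bonds, to C2, C6, its hydrogen and the trifluoromethyl group, drawn with one defined configuration.

Counted from the minimum at the reactant end of the path; in this class one molecule passes through the saddle point; all at B3LYP-D3(BJ)/def2-SVP, geometries and harmonic frequencies too, as an ideal gas at 298.15 K and 1 atm. From electronic to Gibbs free energy a barrier adds three changes: zero-point energy, thermal enthalpy, and entropy times minus the temperature. A correction of +0.9 kcal/mol leads from 12.4 kcal/mol in electronic energy to 13.3 kcal/mol in free energy. The entropy term alone comes to +1.8 kcal/mol: a single molecule keeps its translation and nearly all its rotation on the way to the saddle point. 53 reactions counted for the class: a median correction of +1.0 kcal/mol, four in five between +0.6 kcal/mol and +1.2 kcal/mol; here it lies inside that range. Among these reactions a correction of +1.0 kcal/mol brought the electronic barrier to the one in free energy, within a margin of 0.4 kcal/mol, in at least four cases in five. 12.4 kcal/mol plus 1.0 kcal/mol makes 13.4 kcal/mol; computed: 13.3 kcal/mol; the gap, 0.1 kcal/mol, lies inside the margin.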